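In `[CH2:5]=[N+:3](C)[N-:2]C(=O)C(F)(F)F` the nitrogen N2 carries a formal negative charge and an acyl group, while its neighbour N3 carries a formal positive charge, a methyl group and a double bond to the methylene carbon C5. The acyl group ends in a trifluoromethyl group. In `[CH2:5]=[N+:3](C)[N-:2]C(=O)OC`, the other member of the pair, a methoxy group stands in that place, and everything else is drawn alike. The changed group sits on the carbonyl carbon bound to N2: it stands further off from the reacting atoms, with that carbonyl carbon between it and N2. Both members add to the same alkyne, `[CH:7]#[C:8]c1cccc(F)c1`, whose terminal carbon is C7 and whose inner carbon C8 bears the meta-fluorophenyl ring. The trifluoromethyl member reacts as drawn here: `C[N+:3](=[CH2:5])[N-:2]C(=O)C(F)(F)F.Fc1cccc([C:8]#[CH:7])c1>>C[N:3]1[CH2:5][CH:7]=[C:8](c2cccc(F)c2)[N:2]1C(=O)C(F)(F)F`. The new bonds are C5-C7 and N2-C8, C5-N3 drops to a single bond, and C7-C8 drops from a triple to a double bond. The product `CN1CC=C(c2cccc(F)c2)N1C(=O)C(F)(F)F` holds a five-membered ring.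

The forecaster reasoned that the alkyne would be the nucleophilic partner and that C5 would be the electrophilic end of the dipole. The forecaster reasoned that negative charge would stay on N2 and its acyl group during the approach. A trifluoromethyl group should be the stronger acceptor, should make C5 more electrophilic and should stabilize that charge. A methoxy group would donate lone-pair density toward N2 and would make C5 less electrophilic, which should raise its barrier. The forecaster expected the trifluoromethyl member to have the lower barrier by a definite gap.

Unless something else is named, an energy here is an electronic energy at ωB97M-V/def2-TZVP on geometries from B3LYP-D3(BJ)/def2-SVP in the gas phase and a barrier is counted from the separated molecules. The blind forecast that the trifluoromethyl member would have the lower barrier does not hold: the barrier in electronic energy above the separated molecules at ωB97M-V/def2-TZVP//B3LYP-D3(BJ)/def2-SVP in the gas phase for the methoxy member, 6.3 kcal/mol, is lower than that for the trifluoromethyl member, 12.3 kcal/mol. On the size of the gap, the blind forecast of 2.0 kcal/mol for the gap by which the trifluoromethyl member would lie below the other, both barriers taken in electronic energy above the separated molecules at ωB97M-V/def2-TZVP//B3LYP-D3(BJ)/def2-SVP in the gas phase, came out 8.0 kcal/mol too large. In the calculation, the barrier in electronic energy above the separated molecules at ωB97M-V/def2-TZVP//B3LYP-D3(BJ)/def2-SVP in the gas phase of the trifluoromethyl member lies 6.0 kcal/mol above that of the methoxy member.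

The two transition states come next. The bond orders are of Wiberg's kind, in the IAO basis and the charges are IAO charges, at B3LYP-D3(BJ)/def2-SVP. Along the path, the transition state is early in both members. The two forming bonds are weighed against each other in each member. C5-C7 is further along than N2-C8 at the transition state of the trifluoromethyl member, and at the transition state of the methoxy member, C5-C7 is further along than N2-C8. As for how evenly the forming bonds change, the synchronicity at the transition state of the methoxy member, 0.62, is larger than that at the transition state of the trifluoromethyl member, 0.49. The two members are about the same in the mean share of their change in bond order that the two forming bonds have made, the charge on N2 and the charge on C7, all at the transition state. Two reacting carbons remain to be compared. On the first of them, the charge on C5 at the transition state of the trifluoromethyl member, -0.12 e, is more positive than that at the transition state of the methoxy member, -0.15 e. On the second, the charge on C8 at the transition state of the methoxy member, 0.01 e, is more negative than that at the transition state of the trifluoromethyl member, 0.04 e.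

At the end of the step, the reaction energy in electronic energy between the separate, relaxed molecules of the two sides at ωB97M-V/def2-TZVP//B3LYP-D3(BJ)/def2-SVP in the gas phase for the methoxy member, -65.7 kcal/mol, is lower than that for the trifluoromethyl member, -58.5 kcal/mol. A second pair of barriers stands beside the first: the barrier in electronic energy above the separated molecules at B3LYP-D3(BJ)/def2-SVP in the gas phase for the trifluoromethyl member, 4.7 kcal/mol, is higher than that for the methoxy member, -0.3 kcal/mol.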